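`C/[N:5]=[CH:6]/[C:7](Cl)=[CH:1]\[O:2][C:4](C)=O>>C[N:5](/[CH:6]=[C:7](/Cl)[CH:1]=[O:2])[C:4](C)=O` and `C/[N:5]=[CH:6]/[C:7]([N+](=O)[O-])=[CH:1]\[O:2][C:4](C)=O>>C[N:5](/[CH:6]=[C:7](/[N+](=O)[O-])[CH:1]=[O:2])[C:4](C)=O`.

The two reactions shown share their class: either one, taken from left to right as drawn, is a 1,5-shift of an acyl group from oxygen to nitrogen.

In both the chloro member and the nitro member, the chain of N5, C6, C7, C1 and O2 stays unbroken, a methyl group stands on N5, and C4 belongs to an acetyl group. The left-hand side of each reaction is an imine joined to an enol acetate, with the acetyl carbon C4 on O2. The right-hand side of each is an amide that also holds an aldehyde, with C4 on N5 and O2 as the aldehyde oxygen on C1. In each reaction, the right-hand side has the new bond N5-C4, and O2-C4 is lost. Within the chain, C6-C7 rises to a double bond and C1-O2 rises to a double bond, while N5-C6 drops to a single bond and C7-C1 drops to a single bond. The one group that differs from one member to the other is the substituent on C7: a chlorine atom in the chloro member and a nitro group, bound through its nitrogen, in the nitro member. That group stands on C7 on both sides of each reaction, directly on an atom whose bonds C6-C7 and C7-C1 change; N5 and O2 each lie two bonds from C7.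

Lower means further towards the negative; at 1.0 kcal/mol or less apart, two reaction energies are too close to call; reactants and products keep the structures optimised at B3LYP-D3(BJ)/def2-SVP, where their harmonic frequencies are computed as well; either member's reaction energy is a difference between the reactant and the product, each at its lowest located minimum: right-hand side less left-hand side; the reaction energies compared come from the single level B3LYP-D3(BJ)/def2-SVP, for the gas phase; the zero-point-corrected energy of a molecule is its electronic energy together with what its harmonic vibrations hold at absolute zero. The reaction energies in electronic energy are -9.4 kcal/mol (the chloro member) and -14.1 kcal/mol (the nitro member), so that the nitro member lies 4.7 kcal/mol lower. In the zero-point-corrected energy the reaction energy of the chloro member is -8.5 kcal/mol and that of the nitro member -13.1 kcal/mol; the nitro member's reaction energy is the lower of the two, by 4.6 kcal/mol. Run the nitro member's reaction forwards and the chloro member's backwards, on paper: the energy of that exchange is the nitro member's reaction energy less the chloro member's. The chloro member's reaction energy shifts by +0.9 kcal/mol between electronic energy and the zero-point-corrected energy; the nitro member's shifts by +1.0 kcal/mol; that takes the difference from -4.7 kcal/mol to -4.6 kcal/mol: a change of 0.1 kcal/mol. For 168 pairs from 147 reactions of the class, one reaction energy shifts by 0.8 kcal/mol and a pair's difference by 0.2 kcal/mol (median sizes); in eight pairs out of ten the difference changes by 0.4 kcal/mol at most; for the 107 pairs that can be ranked in electronic energy, the ranking in the zero-point-corrected energy is the same in 103, reversed in none and too close to call in 4; this pair is part of that count. On a further pair from this class, the difference in electronic energy is kept as the estimate in the zero-point-corrected energy, with 0.4 kcal/mol either way covering eight cases out of ten; the lower member stays the lower in 103 of 107 pairs that can be ranked; the 0.2 kcal/mol of a difference compares with 0.8 kcal/mol for a reaction energy on its own: at least double; the accuracy of the harmonic treatment is not what these counts test. This pair's own difference changes by 0.1 kcal/mol between the two settings, within the rule's 0.4 kcal/mol; in electronic energy as in the zero-point-corrected energy, the lower reaction energy belongs to the nitro member.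

How often such an estimate holds was counted on some computed cases of the class; for further cases it may hold less often.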